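`[H]/N=[CH:6]/[C:4](N)(N)/[C:2](N)=[CH:7]/C`

The ring in which the bonds change holds four atoms at the saddle point, C2, C4, C6 and C7, and the reaction as drawn is `[H]/N=[CH:6]/[C:4](N)(N)/[C:2](N)=[CH:7]/C>>[H]/N=[CH:6]/[C@@H:7](C)[C:2](N)=[C:4](N)N`. The class of this step gathers steps that start from one molecule, drawn from two public data sets and recomputed at one level, in each of which, as here, a carbon-carbon bond forms, a carbon-carbon bond breaks, a carbon-carbon single bond becomes a double bond and a carbon-carbon double bond becomes a single bond. In the steps of one class the same bonds change and the same ones share an atom; the members have at most 10 non-hydrogen atoms. The reactant is an open chain. C4 is a saturated carbon with four single bonds, to two amino groups, to C2 and to C6. C6 is an imine carbon: it bears one hydrogen and a double bond to a nitrogen that carries a hydrogen of its own. C2 bears an amino group and a double bond to C7, and C7 bears one hydrogen and a methyl group. Between these atoms, C6-C7 forms and C4-C6 breaks, so the imine carbon ends up on C7 in place of C4. In the same step C4-C2 rises to a double bond and C2-C7 drops to a single bond. What is new in the product is a carbon-carbon double bond whose C4 end bears two amino groups and whose C2 end bears one, and a saturated C7 bearing hydrogen, the methyl group, C6 and C2, drawn with a defined configuration. One level throughout, B3LYP-D3(BJ)/def2-SVP, gas phase, geometries and harmonic frequencies included; in this class one molecule passes through the saddle point; each barrier is taken from the minimum at the reactant end of the path. To the electronic barrier is added the change in zero-point energy, the energy that a molecule's vibrations keep even at absolute zero. The electronic barrier of this step, 63.0 kcal/mol, becomes 61.2 kcal/mol with zero-point energy: the correction amounts to -1.8 kcal/mol. Counted over 812 of the class's steps, the correction has a median of -2.6 kcal/mol; the middle four fifths reach from -3.5 kcal/mol to -1.4 kcal/mol; the step told here lies inside that range. To estimate a further step of this class, take 2.6 kcal/mol off its electronic barrier and expect to be within 1.2 kcal/mol, as for at least four in five counted steps. Tried on this step: 63.0 kcal/mol with 2.6 kcal/mol taken off comes to 60.4 kcal/mol; the calculation gives 61.2 kcal/mol: 0.8 kcal/mol off, inside the margin.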